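Notes to self on the aldehyde plus ynamine exchange, `C[CH:6]=[O:8].C#[C:9][N:5](C)C>>C#[C:9][O:8][CH:6](C)[N:5](C)C`.

What the drawings show. In `C[CH:6]=[O:8]` the carbonyl carbon C6 carries a methyl group and a hydrogen and is double-bonded to O8. In `C#[C:9][N:5](C)C` the nitrogen N5 carries two methyl groups and sits directly on C9, one end of a terminal triple bond. In the product `C#[C:9][O:8][CH:6](C)[N:5](C)C` the dimethylamino group has moved over to C6 and O8 now sits on C9. Going through the list of bonds: N5-C6 forms, C9-O8 forms, N5-C9 breaks, and C6-O8 drops to a single bond. The four reacting atoms N5, C6, O8 and C9 make up a ring of four at the transition state.

Now the guess made from the structures alone. The forecaster reasoned that the lone pair on N5 would attack C6 as the opening event. It reasoned that nitrogen would then become ammonium-like, so that its bond to C9 should weaken. The oxygen was expected to take on alkoxide character and to swing toward C9. The forecaster concluded that the new nitrogen-carbon bond should form before the old one lets go. It pictured a single transition state with a path in two stages: nitrogen addition should fill one stage, and oxygen closure with loss of the old bond should fill the other. The forecaster thought the reorganisation at C9 would be under way at the top, so the transition state should be late. For the barrier, the forecaster argued that breaking a strong bond at an alkyne carbon with no outside help should cost a lot, and that the charge separation should take some of that cost away.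

Conventions for everything below: unless something else is named, an energy here is an electronic energy at B3LYP-D3(BJ)/def2-SVP in the gas phase, and a barrier is counted from the complex of the two partners. Also, by bond order is meant the Wiberg bond order in the IAO basis, by charge the IAO charge.

Walking the path from the reactant end, look at where N5 stands relative to C6 and where O8 stands relative to C9. In the calculation, 3% into the stretch of the path in which the bonds change, the electronic energy at B3LYP-D3(BJ)/def2-SVP in the gas phase stands at 16.9 kcal/mol above the complex of the two partners; N5-C6 is 2.22 Å long (bond order 0.13), C9-O8 is 2.54 Å long (0.01), N5-C9 is 1.36 Å long (1.12).

Next question: where is the top? Along this path the transition state comes at 42% of the stretch of the path in which the bonds change. The climb comes out as a 49.4 kcal/mol barrier in electronic energy above the complex of the two partners at B3LYP-D3(BJ)/def2-SVP in the gas phase. A single point on the same geometry gives a 46.6 kcal/mol barrier in electronic energy above the complex of the two partners at ωB97M-V/def2-TZVP//B3LYP-D3(BJ)/def2-SVP in the gas phase. On the height: the blind forecast of 36.0 kcal/mol for the barrier in electronic energy above the complex of the two partners at B3LYP-D3(BJ)/def2-SVP in the gas phase was 13.4 kcal/mol too low. The blind forecast that the transition state would be late does not hold: judged by how far the bond changes have come, the transition state is central.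

What to check just past the top is the state of the oxygen closure on C9 and of the old nitrogen-carbon bond. Here, 51% into the stretch of the path in which the bonds change, the electronic energy at B3LYP-D3(BJ)/def2-SVP in the gas phase stands at 47.2 kcal/mol above the complex of the two partners; N5-C6 is 1.56 Å long (bond order 0.83), C9-O8 is 1.69 Å long (0.59), N5-C9 is 1.50 Å long (0.84).

How are the three bond changes spread over the path? The computed bond orders say that N5-C6 reaches half of its change at 34% of the stretch of the path in which the bonds change. Then C9-O8 reaches half of its change at 51% of that stretch, and N5-C9 reaches half of its change at 71% of that stretch. Regarding the sequence of the two bonds at nitrogen, the blind forecast that N5-C6 would change before N5-C9 along the path holds: along the path N5-C6 changes before N5-C9. As for the overall form of the path, the forecast that the path would run in two stages holds: the path runs in two stages through a single transition state, with no minimum between them.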